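Start with the reaction as drawn: `Cl[C:4]([CH:1]=[CH2:3])=[CH2:6].FC[CH:8]=[O:7]>>FC[C@@H:8]1[CH2:3][CH:1]=[C:4](Cl)[CH2:6][O:7]1`. Read the groups off it. C4 carries the chlorine and is bonded to C1 and C6; C6 is a methylene end, and so is C3. C8 is the aldehyde carbon, with O7 double-bonded to it and a fluoromethyl group on it. What has to happen? C3-C8 forms and C6-O7 forms, and these two new bonds close a ring of six atoms in the product, with the chlorine on C4 and the fluoromethyl group on C8. C1-C4 rises to a double bond. C3-C1 drops to a single bond, C4-C6 drops to a single bond, and C8-O7 drops to a single bond.

As drawn, from left to right, this step is a hetero-Diels-Alder reaction of a diene with a heterodienophile.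

Where do the structures come from? The saddle point and the minima on both sides were optimised at B3LYP-D3(BJ)/def2-SVP in the gas phase, and each other level you meet here is a single point on those geometries. At the saddle point the reacting atoms form a ring of six atoms, and the shape is exo. Two questions are open. How high is the barrier at each level, and how far does it lie from the value at the geometry's own level?

For this case, energies are given in electronic energy at B3LYP-D3(BJ)/def2-SVP in the gas phase and a barrier is counted from the separated molecules, unless something else is named. So how high is it at the geometry's own level? The calculation finds a barrier of 19.8 kcal/mol at B3LYP-D3(BJ)/def2-SVP in the gas phase, in electronic energy, above the separated molecules. For the whole step, you have a reaction energy of -30.7 kcal/mol at B3LYP-D3(BJ)/def2-SVP in the gas phase, in electronic energy, between the separate, relaxed molecules of the two sides.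

Next comes B3LYP/def2-SVP, which shares the basis set. Here you read a barrier of 26.2 kcal/mol at B3LYP/def2-SVP//B3LYP-D3(BJ)/def2-SVP in the gas phase, in electronic energy, above the separated molecules. The whole step comes out with a reaction energy of -25.6 kcal/mol at B3LYP/def2-SVP//B3LYP-D3(BJ)/def2-SVP in the gas phase, in electronic energy, between the separate, relaxed molecules of the two sides. And the shift? Going from B3LYP-D3(BJ)/def2-SVP to B3LYP/def2-SVP//B3LYP-D3(BJ)/def2-SVP, in electronic energy in the gas phase, raises the barrier, counted from the separated molecules, by 6.4 kcal/mol.

Now change functional and basis set at once, to ωB97M-V/def2-TZVP. What do you get? The answer is a barrier of 25.7 kcal/mol at ωB97M-V/def2-TZVP//B3LYP-D3(BJ)/def2-SVP in the gas phase, in electronic energy, above the separated molecules. Beside it stands a reaction energy of -30.5 kcal/mol at ωB97M-V/def2-TZVP//B3LYP-D3(BJ)/def2-SVP in the gas phase, in electronic energy, between the separate, relaxed molecules of the two sides. Against the geometry's own level, going from B3LYP-D3(BJ)/def2-SVP to ωB97M-V/def2-TZVP//B3LYP-D3(BJ)/def2-SVP, in electronic energy in the gas phase, raises the barrier, counted from the separated molecules, by 5.9 kcal/mol.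

The remaining level is ωB97X-D/def2-TZVP, with that same basis set. It yields a barrier of 26.8 kcal/mol at ωB97X-D/def2-TZVP//B3LYP-D3(BJ)/def2-SVP in the gas phase, in electronic energy, above the separated molecules. For the step as a whole you find a reaction energy of -29.5 kcal/mol at ωB97X-D/def2-TZVP//B3LYP-D3(BJ)/def2-SVP in the gas phase, in electronic energy, between the separate, relaxed molecules of the two sides. And here, going from B3LYP-D3(BJ)/def2-SVP to ωB97X-D/def2-TZVP//B3LYP-D3(BJ)/def2-SVP, in electronic energy in the gas phase, raises the barrier, counted from the separated molecules, by 7.0 kcal/mol.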